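Start with what sits on the reacting carbons. The reactant `Cl/[CH:9]=[CH:8]\[CH:4]=[CH:7]/[CH:2]=[CH2:5]` is an open chain of six carbons carrying three double bonds. One end, C5, is a plain methylene carbon with nothing but hydrogens on it. The other end, C9, carries the chlorine and one hydrogen. Between them run C2, C7, C4 and C8, each with a single hydrogen. The middle double bond is drawn cis, and so is the one that bears the chlorine.

The product `Cl[C@@H:9]1[CH2:5][CH:2]=[CH:7][CH:4]=[CH:8]1` is a six-membered ring with two double bonds. The chlorine now stands on a saturated ring carbon next to the methylene group. One new bond is needed for this: C5-C9 forms. Around it the double bonds move over by one place. C5-C2 drops to a single bond, C7-C4 drops to a single bond, and C8-C9 drops to a single bond. In exchange, C2-C7 rises to a double bond and C4-C8 rises to a double bond. No bond breaks.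

From the structures alone, a forecaster expected a ring closure in which the new bond and the shift of the double bonds would go along with each other on one smooth profile. The forecaster reasoned that nothing has to break, so the path should need no intermediate stop. On the height of the climb, the forecaster argued that the parent closure should already be costly. It reasoned that the cis chlorine would have to pass close to the hydrogens on the methylene end, and that this should add to the cost. As to where the top would lie, the forecaster pictured a new bond still long there and a chain whose alternation would be partly evened out. It thought that the reaction should release some energy, and it concluded that the top would lie midway.

Now to the path itself, from the open chain toward the ring. Two conventions come before any number: unless something else is named, an energy here is an electronic energy at B3LYP-D3(BJ)/def2-SVP in the gas phase, and a barrier is counted from the minimum at the reactant end of the path. As for how the bonding is counted, the bond orders are of Wiberg's kind, in the IAO basis and the charges are IAO charges.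

The thing to watch is the gap between the two chain ends. On the way up, at 25% of the stretch of the path in which the bonds change the electronic energy at B3LYP-D3(BJ)/def2-SVP in the gas phase is 24.3 kcal/mol above the minimum at the reactant end of the path, with C5-C9 at 2.45 Å (bond order 0.23).

How high is the top? The calculation finds a barrier in electronic energy above the minimum at the reactant end of the path at B3LYP-D3(BJ)/def2-SVP in the gas phase that comes to 26.2 kcal/mol. A single-point check on the same geometries yields a barrier in electronic energy above the minimum at the reactant end of the path at ωB97M-V/def2-TZVP//B3LYP-D3(BJ)/def2-SVP in the gas phase that comes to 28.9 kcal/mol. On the height, the blind forecast of 34.0 kcal/mol for the barrier in electronic energy above the minimum at the reactant end of the path at B3LYP-D3(BJ)/def2-SVP in the gas phase was 7.8 kcal/mol too high.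

What does the same gap look like just past the top? There, at 49% of the stretch of the path in which the bonds change the electronic energy at B3LYP-D3(BJ)/def2-SVP in the gas phase is 24.6 kcal/mol above the minimum at the reactant end of the path, with C5-C9 at 2.20 Å (bond order 0.56).

Where does the top stand among the bond changes? The blind forecast that the transition state would be central does not hold: judged by how far the bond changes have come, the transition state is early.

That leaves the shape of the profile: the forecast that the path would run in one stage holds: the path runs in one stage.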